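Student: How high is the barrier of this fragmentation, and how far does the number depend on the level of theory?

Tutor: Start with the groups around the reacting atoms. In `C[CH:5]([N:7](O)[CH:6](N)[NH2:1])[CH3:3]`, C5 carries the methyl group C3, a second methyl group and N7. N7 also bears a hydroxyl group and C6. C6 bears N1 and a further amino group, and N1 holds the hydrogen H1. The step as drawn is `C[CH:5]([N:7](O)[CH:6](N)[NH2:1])[CH3:3]>>[H]/[N:1]=[CH:6]\N.C/[CH:5]=[N:7]\O.[CH4:3]`. One molecule gives three. Reading across the arrow, C3-H1 forms, N1-H1 breaks, C6-N7 breaks and C5-C3 breaks. C6-N1 rises to a double bond, and C5-N7 rises to a double bond. At the saddle point the reacting atoms form a ring of six atoms.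

The saddle point and the minima on both sides were optimised at B3LYP-D3(BJ)/def2-SVP, and every other level here is a single point on those structures. So there are three things to ask. How high is the barrier at each level? How do the two ends of the path stand against each other at each level? And by how much does each single point differ from the level of the optimisation?

What follows is electronic energy at B3LYP-D3(BJ)/def2-SVP in the gas phase wherever nothing else is named, with each barrier counted from the minimum at the reactant end of the path. On the optimised structures, the calculation gives a 69.7 kcal/mol barrier in electronic energy above the minimum at the reactant end of the path at B3LYP-D3(BJ)/def2-SVP in the gas phase. A single point on those structures yields a 79.0 kcal/mol barrier in electronic energy above the minimum at the reactant end of the path at M06-2X/def2-TZVP//B3LYP-D3(BJ)/def2-SVP in the gas phase. The remaining single point comes to a 79.3 kcal/mol barrier in electronic energy above the minimum at the reactant end of the path at ωB97M-V/def2-TZVP//B3LYP-D3(BJ)/def2-SVP in the gas phase.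

Now the two ends of the path. For the three products against the reactant, the calculation finds a reaction energy of 3.0 kcal/mol in electronic energy between the minima at the two ends of the path at B3LYP-D3(BJ)/def2-SVP in the gas phase. Next comes a reaction energy of 9.6 kcal/mol in electronic energy between the minima at the two ends of the path at M06-2X/def2-TZVP//B3LYP-D3(BJ)/def2-SVP in the gas phase. The third value is a reaction energy of 8.4 kcal/mol in electronic energy between the minima at the two ends of the path at ωB97M-V/def2-TZVP//B3LYP-D3(BJ)/def2-SVP in the gas phase.

That leaves the barrier of each single point set beside the barrier of the optimisation level. Going from B3LYP-D3(BJ)/def2-SVP to M06-2X/def2-TZVP//B3LYP-D3(BJ)/def2-SVP, in electronic energy in the gas phase, raises the barrier, counted from the minimum at the reactant end of the path, by 9.2 kcal/mol. For the remaining level, going from B3LYP-D3(BJ)/def2-SVP to ωB97M-V/def2-TZVP//B3LYP-D3(BJ)/def2-SVP, in electronic energy in the gas phase, raises the barrier, counted from the minimum at the reactant end of the path, by 9.5 kcal/mol.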